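`C[N+:7](C)([CH2:4][CH:5]=[CH2:8])[CH-:6][c:3]1cc(F)cc(F)c1>>C[N:7](C)[C@H:6]([CH2:8][CH:5]=[CH2:4])[c:3]1cc(F)cc(F)c1`

`C[N+:7](C)([CH2:4][CH:5]=[CH2:8])[CH-:6][c:3]1ncco1>>C[N:7](C)[C@H:6]([CH2:8][CH:5]=[CH2:4])[c:3]1ncco1`

Taken from left to right as drawn, each of the two reactions is a [2,3]-sigmatropic rearrangement of an allylic sulfonium or ammonium ylide.

Both the 3,5-difluorophenyl member and the oxazol-2-yl member have the same frame on the left-hand side: a nitrogen, N7, bearing two methyl groups, an allyl chain of three carbons joined through C4 and running on to C5 and C8, and a bond to C6. N7 carries a formal positive charge. C6, which has one hydrogen, carries a formal negative charge. On the right-hand side of each reaction stands a neutral amine, with no formal charge on N7 or C6, and C6 is drawn as a stereocentre.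

The bond changes are the same in both members. C8-C6 forms, and C4-N7 breaks. C5-C4 rises to a double bond, and C8-C5 drops to a single bond. The chain is therefore joined to C6 through C8, and C4 has become its methylene end.

The one group that is changed is the ring on C6, attached through its atom C3. On both sides this group sits directly on C6, an atom whose bonds change, which puts C3 next to that atom. In the 3,5-difluorophenyl member the ring is made of six carbons, and each fluorine stands further off, with one ring carbon between its own carbon and C3. In the oxazol-2-yl member the ring has five atoms, and C3 stands between the ring oxygen and the ring nitrogen.

Reaction energies are ranked with their signs, the more negative being the lower, and not ranked at 1.0 kcal/mol or less apart; the same structures, those optimised in the gas phase, are used in both media; either member's reaction energy is a difference between the reactant and the product, each at its lowest located minimum: right-hand side less left-hand side; the reaction energies compared are electronic ones, from the single level B3LYP-D3(BJ)/def2-SVP.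

In the gas phase the reaction energy of the 3,5-difluorophenyl member is -51.3 kcal/mol and that of the oxazol-2-yl member -43.0 kcal/mol; the two differ by 8.3 kcal/mol, with the 3,5-difluorophenyl member the lower.

The 3,5-difluorophenyl member's reaction energy in a conductor-like polarizable continuum model of toluene amounts to -47.3 kcal/mol, the oxazol-2-yl member's to -40.4 kcal/mol: a difference of 6.9 kcal/mol, and the 3,5-difluorophenyl member lies lower.

The difference, the oxazol-2-yl member's reaction energy less the 3,5-difluorophenyl member's, is what a formal exchange would cost or give: the oxazol-2-yl member's reaction forwards together with the 3,5-difluorophenyl member's backwards.

The 3,5-difluorophenyl member's reaction energy shifts by +4.0 kcal/mol between the gas phase and the conductor-like model of toluene; the oxazol-2-yl member's shifts by +2.6 kcal/mol; with its sign, the difference is +8.3 kcal/mol before and +6.9 kcal/mol after the change, 1.4 kcal/mol apart.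

For 32 counted pairs from 41 reactions of the class, a reaction energy shifts by 0.7 kcal/mol in the median, a difference by 0.3 kcal/mol (sizes only); eight in ten differences change by 1.4 kcal/mol at most; ranking is possible in the gas phase for 12 pairs: in the conductor-like model of toluene the ranking comes out the same in 12, opposite in none, too close to call in none; this pair was itself counted for the class.

If a further pair from the class is to be judged, estimate the difference in the conductor-like model of toluene by the one in the gas phase; eight times out of ten the two lie within 1.4 kcal/mol; of the 12 ranked pairs the ranking survives in 12; a difference changes by 0.3 kcal/mol in the median, a reaction energy on its own shifts by 0.7 kcal/mol: at least twice as much; the accuracy of the continuum model is not what these counts test.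

In this pair the difference changes by 1.4 kcal/mol, within the rule's 1.4 kcal/mol; in the gas phase as in the conductor-like model of toluene, the lower reaction energy belongs to the 3,5-difluorophenyl member.

How often such an estimate holds was counted on some computed cases of the class; for further cases it may hold less often.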